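Which bonds have to be made and broken, and between which of the labelled atoms, in `COc1cc[c:5]([O:9]/[C:1](C(F)(F)F)=[N:2]/C)cc1>>COc1cc[c:5]([N:2](C)[C:1](C(F)(F)F)=[O:9])cc1`? As drawn, from left to right, this step is a Chapman rearrangement. You make one new bond, C5-N2, and you break one, C5-O9. Two further bonds change their order: O9-C1 rises to a double bond, and C1-N2 drops to a single bond. What do you start from? The reactant is an aryl imidate. Its carbon C1 carries the trifluoromethyl group, a double bond to N2 and a single bond to O9. N2 carries a methyl group, and C1 is its other neighbour. O9 is the bridge between C1 and C5. And C5? It is a carbon of a six-membered benzene ring, with a methoxy group on the ring carbon para to it. Four labelled atoms take part, then: C1, N2, O9 and C5, with one ring carbon among them. What is new in the product? The ring carbon C5 now bears N2, and N2 bears three carbons: C5, C1 and its methyl carbon. C1 now bears O9 as a carbonyl oxygen, and that makes the product a tertiary amide. Count the atoms on both sides and you find the same ones: reactant and product are isomers. The methoxy group, the methyl group on N2 and the trifluoromethyl group on C1 stay where they are drawn. On geometries from B3LYP-D3(BJ)/def2-SVP throughout: electronic energies in the gas phase, with barriers from the reactant at its lowest located minimum. This step's barrier is 45.8 kcal/mol at B3LYP-D3(BJ)/def2-SVP and 43.8 kcal/mol at B3LYP-D3(BJ)/def2-TZVP: it moves by -2.0 kcal/mol. Its class, 102 steps computed alike, has a median of -0.5 kcal/mol for that change, with eight of ten from -1.8 kcal/mol to +0.1 kcal/mol: this step lies under the lower end of that span. Between B3LYP-D3(BJ)/def2-SVP and B3LYP-D3(BJ)/def2-TZVP the class's median move is small, -0.5 kcal/mol: on a next step of this class computed alike it is the allowance that counts: 1.3 kcal/mol around the barrier at B3LYP-D3(BJ)/def2-SVP with the median added, as in eight of ten or more of these steps. For this step the sum is 45.3 kcal/mol and the barrier at B3LYP-D3(BJ)/def2-TZVP 43.8 kcal/mol: 1.5 kcal/mol apart, outside the allowance.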